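For `CC(=O)[N-:9][N+:5](C)=[CH2:4].CN(C)[CH:1]=[CH2:8]>>CC(=O)[N:9]1[N:5](C)[CH2:4][C@H:1](N(C)C)[CH2:8]1`, the bonds to make are C4-C1 and N9-C8, and the double bonds to cut down are C4-N5 and C1-C8. The step drawn here, read from left to right, is a 1,3-dipolar cycloaddition of an azomethine imine to an alkene.

Start with the azomethine imine. Its three-atom core runs C4, N5, N9. C4 is a methylene end, double-bonded to N5. N5 carries the formal positive charge and a methyl group. N9 is bonded to N5, carries the formal negative charge and bears an acetyl group, attached through its carbonyl carbon.

The alkene is a two-carbon unit with C1 double-bonded to C8. C8 is a bare methylene end with two hydrogens. C1 has one hydrogen and a dimethylamino group, attached through its nitrogen.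

The partners pair up end to end: the methylene carbon C4 bonds to C1, the carbon with the dimethylamino group, and the acetylated nitrogen N9 bonds to the methylene carbon C8. C4-N5 drops to a single bond, and so does C1-C8. No bond breaks, and the nitrogen-nitrogen link stays in place as drawn.

The product has a new five-membered ring, closed by the two new bonds, with the two nitrogens side by side in it. The formal charges are gone: N5 is a neutral nitrogen with its methyl group, N9 an amide nitrogen with its acetyl group, and C1 a stereocentre, drawn as one configuration, with its hydrogen and dimethylamino group.

Geometries from B3LYP-D3(BJ)/def2-SVP; on them electronic energies in the gas phase, barriers from the separated molecules. 19.9 kcal/mol at M06-2X/def2-TZVP, 19.4 kcal/mol at ωB97M-V/def2-TZVP: this step's barrier moves by -0.5 kcal/mol between the two. In its class, 95 steps computed alike, the same change comes to -0.2 kcal/mol in the median and to between -0.7 kcal/mol and +0.1 kcal/mol in eight of ten: this step lies inside that span. The class's median move, -0.2 kcal/mol, is small: what counts on a next step of this class computed alike is the allowance: the barrier at M06-2X/def2-TZVP with the median added came within 0.5 kcal/mol of the barrier at ωB97M-V/def2-TZVP in eight of ten or more of these steps. This step's own sum, 19.7 kcal/mol, misses its barrier at ωB97M-V/def2-TZVP by 0.3 kcal/mol: within the allowance.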